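`FC(F)(F)O[C@H:3]1[CH2:11][C@H:1]2[CH:8]=[CH:2][C@@H:5]1[CH:10]=[CH:7]2>>FC(F)(F)O[CH:3]=[CH2:11].[cH:1]1[cH:8][cH:2][cH:5][cH:10][cH:7]1`

`N#CC[C@@H:3]1[CH2:11][C@H:1]2[CH:8]=[CH:2][C@@H:5]1[CH:10]=[CH:7]2>>N#CC[CH:3]=[CH2:11].[cH:1]1[cH:8][cH:2][cH:5][cH:10][cH:7]1`

As drawn, from left to right, either reaction is a retro-Diels-Alder loss of an alkene from a bicyclooctadiene to an arene.

The trifluoromethoxy member and the cyanomethyl member share one bicyclic carbon skeleton, in which the bridgehead atoms C1 and C5 are joined by three two-carbon bridges. In two of these bridges a double bond links the carbons: C8 to C2, and C10 to C7. The third bridge is saturated: a methylene carbon, C11, is bonded to C1, and C3, which bears one hydrogen, is bonded to C5. In both reactions the same two bonds break, C1-C11 and C5-C3, and no bond forms between atoms that were unbonded. C3-C11 rises to a double bond. The six atoms C1, C8, C2, C5, C10 and C7 stay in one ring, which becomes benzene, the product common to both reactions. The one change stands on C3. In the trifluoromethoxy member, the trifluoromethoxy group is attached to C3 through its oxygen atom; in the cyanomethyl member, the cyanomethyl group is attached to C3 through its methylene carbon, which carries the cyano group. C3 loses its bond to C5, so the varied group sits directly on a reacting atom. Each group stays on C3, and C3 and C11 leave as the alkene: trifluoromethyl vinyl ether from the trifluoromethoxy member, allyl cyanide from the cyanomethyl member.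

No lower barrier is named where the two lie within 1.0 kcal/mol; no structure is optimised anew in the solvent model: the geometries are the gas-phase ones; electronic energy and the level B3LYP-D3(BJ)/def2-SVP apply to every barrier here; either member's barrier starts from the reactant at its lowest located minimum.

The trifluoromethoxy member's barrier stands at 32.8 kcal/mol and the cyanomethyl member's at 28.6 kcal/mol in the gas phase: the cyanomethyl member has the lower barrier, by 4.2 kcal/mol.

In a conductor-like polarizable continuum model of toluene the calculation gives 32.8 kcal/mol for the trifluoromethoxy member and 28.6 kcal/mol for the cyanomethyl member; between the two lies a gap of 4.2 kcal/mol, the cyanomethyl member being the lower.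

Going from the gas phase to the conductor-like model of toluene, the barrier of the trifluoromethoxy member moves by 0.0 kcal/mol, that of the cyanomethyl member by 0.0 kcal/mol: taken as the cyanomethyl member's barrier less the trifluoromethoxy member's, the gap is -4.2 kcal/mol before the change and after, the same to the tenth.

Taking the counted pairs of the class together, 130 pairs of 110 reactions, the same change of medium moves a barrier by 0.3 kcal/mol in the median and a pair's gap by 0.2 kcal/mol, sizes without sign; eight of ten gaps move by 0.5 kcal/mol or less; where the gap is called in the gas phase, in 61 pairs, the order holds in the conductor-like model of toluene in 59, turns in none and is too close to call in 2; the class's count takes in this pair too.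

If a further pair of this class is in question, carry the gap over from the gas phase to the conductor-like model of toluene unchanged and allow 0.5 kcal/mol, which covers eight cases of ten; the barriers themselves move somewhat further: 0.3 kcal/mol in the median against 0.2 kcal/mol, less than twice as far; what is counted is what the change of medium does to a pair's gap, not the error of the continuum model.

With 0.0 kcal/mol, the move of this pair's gap lies within the allowance of 0.5 kcal/mol; the pair's order holds: the cyanomethyl member has the lower barrier in the gas phase and in the conductor-like model of toluene.

How often such an estimate holds was counted on some computed cases of the class; for further cases it may hold less often.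

B3LYP-D3(BJ)/def2-SVP puts the gas-phase barriers too low: on the same geometries ωB97M-V/def2-TZVP gives 39.9 kcal/mol for the trifluoromethoxy member and 35.6 kcal/mol for the cyanomethyl member.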